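The ring in which the bonds change holds six reacting atoms at the saddle point of this step, `C/[CH:1]=[CH:8]/[CH:5]=[CH2:7].C/[N:2]=[CH:4]/c1ccncc1>>C[C@@H:1]1[CH:8]=[CH:5][CH2:7][C@@H:4](c2ccncc2)[N:2]1C`: C1, C8, C5, C7, C4 and N2, in an exo transition state. The step drawn here, read from left to right, is a hetero-Diels-Alder reaction of a diene with a heterodienophile. The diene `[CH2:7]=[CH:5]/[CH:8]=[CH:1]/C` carries a methyl group on C1 and ends in a methylene carbon, C7. The heterodienophile `C/[N:2]=[CH:4]/c1ccncc1` has a methyl group on N2 and a pyridine ring on C4. Two bonds form, C7-C4 and C1-N2. C5-C8 rises to a double bond, while C7-C5, C8-C1 and C4-N2 each drops to a single bond. The product `C[C@@H]1C=CC[C@@H](c2ccncc2)N1C` contains a six-membered ring of five carbons and one nitrogen.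

The saddle point and the minima on both sides were optimised at B3LYP-D3(BJ)/def2-SVP, and each further level discussed here is a single point on those structures. Two questions are open. How high does this saddle point lie above the separated molecules? And how far does that number differ from level to level on these structures?

Unless the sentence names something else, read every energy as electronic energy at B3LYP-D3(BJ)/def2-SVP in the gas phase and every barrier as measured from the separated molecules. For the optimised structures, the calculation arrives at a 14.7 kcal/mol barrier at B3LYP-D3(BJ)/def2-SVP in the gas phase, in electronic energy, above the separated molecules. Across the whole step, the balance is a reaction energy of -28.2 kcal/mol at B3LYP-D3(BJ)/def2-SVP in the gas phase, in electronic energy, between the separate, relaxed molecules of the two sides.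

The first single point keeps the functional and exchanges the basis set, and it yields a 15.3 kcal/mol barrier at B3LYP-D3(BJ)/6-31G(d)//B3LYP-D3(BJ)/def2-SVP in the gas phase, in electronic energy, above the separated molecules. Its counterpart for the whole step is a reaction energy of -27.0 kcal/mol at B3LYP-D3(BJ)/6-31G(d)//B3LYP-D3(BJ)/def2-SVP in the gas phase, in electronic energy, between the separate, relaxed molecules of the two sides. In electronic energy in the gas phase, the change from B3LYP-D3(BJ)/def2-SVP to B3LYP-D3(BJ)/6-31G(d)//B3LYP-D3(BJ)/def2-SVP moves the barrier, counted from the separated molecules, by 0.6 kcal/mol: the two values count as about the same.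

Another functional comes next, on the basis set of the optimisation, and the calculation now has a 17.9 kcal/mol barrier at ωB97X-D/def2-SVP//B3LYP-D3(BJ)/def2-SVP in the gas phase, in electronic energy, above the separated molecules. The whole step at this point stands at a reaction energy of -36.8 kcal/mol at ωB97X-D/def2-SVP//B3LYP-D3(BJ)/def2-SVP in the gas phase, in electronic energy, between the separate, relaxed molecules of the two sides. In electronic energy in the gas phase, the change from B3LYP-D3(BJ)/def2-SVP to ωB97X-D/def2-SVP//B3LYP-D3(BJ)/def2-SVP raises the barrier, counted from the separated molecules, by 3.2 kcal/mol.

The last single point retains this second functional and exchanges the basis set once again, which gives a 21.4 kcal/mol barrier at ωB97X-D/def2-TZVP//B3LYP-D3(BJ)/def2-SVP in the gas phase, in electronic energy, above the separated molecules. For the whole step, the corresponding entry is a reaction energy of -29.2 kcal/mol at ωB97X-D/def2-TZVP//B3LYP-D3(BJ)/def2-SVP in the gas phase, in electronic energy, between the separate, relaxed molecules of the two sides. In electronic energy in the gas phase, the change from B3LYP-D3(BJ)/def2-SVP to ωB97X-D/def2-TZVP//B3LYP-D3(BJ)/def2-SVP raises the barrier, counted from the separated molecules, by 6.7 kcal/mol.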